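In the azide `Clc1ccccc1[N:1]=[N+:6]=[N-:5]` the aryl ring sits on N1, N6 stands in the middle of the azide chain and N5 at its free end. In the alkene `CO/[CH:9]=[CH:7]/[N+](=O)[O-]` a nitro group sits on C7 and a methoxy group sits on C9. The reaction as drawn for this 2-chlorophenyl member is `Clc1ccccc1[N:1]=[N+:6]=[N-:5].CO/[CH:9]=[CH:7]/[N+](=O)[O-]>>CO[C@@H:9]1[N:5]=[N:6][N:1](c2ccccc2Cl)[C@H:7]1[N+](=O)[O-]`: N1-C7 forms, N5-C9 forms, and a five-membered ring closes.

What is changed? Only the azide differs in the other member, `Clc1cccc([N:1]=[N+:6]=[N-:5])c1`, and the alkene stays as it is. The chlorine stands on no reacting atom. In the 2-chlorophenyl member it sits on the ring carbon next to the one that carries N1; in the 3-chlorophenyl member it sits one ring position on from there.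

What should that do to the barrier? The forecaster reasoned that a chlorine would pull electron density from N1 in either position. It judged that pull to be roughly common to both members. The forecaster expected the difference to come from the ortho position: a chlorine right beside N1 would get in the way of C7 on its approach, and would have to share its region of space with the nitro oxygens. The meta chlorine was thought to be too remote from the new bond to have such an effect. The forecaster concluded that the 3-chlorophenyl member should have the lower barrier, and it guessed a size for the gap as well.

The level is ωB97M-V/def2-TZVP//B3LYP-D3(BJ)/def2-SVP in the gas phase, the energies are given in electronic energy and a barrier is counted from the separated molecules, unless something else is named. On the two barriers, the blind forecast that the 3-chlorophenyl member would have the lower barrier does not hold: the barrier in electronic energy above the separated molecules at ωB97M-V/def2-TZVP//B3LYP-D3(BJ)/def2-SVP in the gas phase for the 2-chlorophenyl member, 21.1 kcal/mol, is lower than that for the 3-chlorophenyl member, 23.4 kcal/mol. As for the size of the gap, the blind forecast of 1.2 kcal/mol for the gap by which the 3-chlorophenyl member would lie below the other, both barriers taken in electronic energy above the separated molecules at ωB97M-V/def2-TZVP//B3LYP-D3(BJ)/def2-SVP in the gas phase, came out 3.5 kcal/mol too large. Put as one difference, the barrier in electronic energy above the separated molecules at ωB97M-V/def2-TZVP//B3LYP-D3(BJ)/def2-SVP in the gas phase of the 2-chlorophenyl member lies 2.3 kcal/mol below that of the 3-chlorophenyl member.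

What do the two transition states show? N1-C7 is the new bond on the atom that carries the aryl ring. N5-C9 is the new bond at the free end of the azide. By bond order is meant the Wiberg bond order in the IAO basis, at B3LYP-D3(BJ)/def2-SVP. Bond by bond, the two members are about the same in the mean share of their change in bond order that the two forming bonds have made, the share of its change in bond order that N1-C7 has made, the share of its change in bond order that N5-C9 has made and the synchronicity, all at the transition state.

Where does the step end? Both members end in the five-membered ring with its new N1-C7 and N5-C9 bonds. The reaction energy in electronic energy between the separate, relaxed molecules of the two sides at ωB97M-V/def2-TZVP//B3LYP-D3(BJ)/def2-SVP in the gas phase for the 2-chlorophenyl member, -29.2 kcal/mol, is lower than that for the 3-chlorophenyl member, -26.8 kcal/mol.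

How do the two barriers stand at the level of the geometries? The barrier in electronic energy above the separated molecules at B3LYP-D3(BJ)/def2-SVP in the gas phase for the 3-chlorophenyl member, 17.6 kcal/mol, and that for the 2-chlorophenyl member, 16.6 kcal/mol, are about the same.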